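The reactant `O=[C:6]1[CH2:5]/[C:3](=C/c2ccncc2)[O:7]1` is a four-membered ring that holds an ester group. C6 carries the carbonyl oxygen and is bonded to the ring oxygen O7. C5 is a methylene group between C6 and C3. C3 stands next to O7 and carries an exocyclic carbon-carbon double bond, and the outer carbon of that double bond bears a pyridyl group.

This ring can come apart along two routes. Loss of carbon dioxide, `O=[C:6]1[CH2:5]/[C:3](=C/c2ccncc2)[O:7]1>>O=[C:6]=[O:7].C(c1ccncc1)=[C:3]=[CH2:5]`, breaks C5-C6 and O7-C3, giving carbon dioxide `O=[C:6]=[O:7]` and the allene `[CH2:5]=[C:3]=Cc1ccncc1`. In this route C5-C3 rises to a double bond and C6-O7 rises to a double bond. Loss of a ketene, `O=[C:6]1[CH2:5]/[C:3](=C/c2ccncc2)[O:7]1>>O=[C:6]=[CH2:5].C(c1ccncc1)=[C:3]=[O:7]`, breaks C5-C3 and C6-O7, giving the ketene `[CH2:5]=[C:6]=O` and a second ketene, `[O:7]=[C:3]=Cc1ccncc1`, which keeps the pyridyl group. In this route C5-C6 rises to a double bond and O7-C3 rises to a double bond. The two bonds that break on one route are thus the two that gain double-bond character on the other.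

From these structures one would expect the choice to turn on which pair of bonds gives way more readily. The forecaster reasoned that C6-O7 would be a weak, polarised acyl-oxygen bond. It reasoned that electrons on O7 would flow into C3 to build the new carbonyl. The pyridyl group was thought to conjugate with the developing ketene and stabilise it. The forecaster judged that O7-C3 would be slow to release, since the lone pair on O7 would be delocalised into the exocyclic double bond. The forecaster argued that C3 would resist becoming the central carbon of an allene. It reasoned that the stability of carbon dioxide would appear mostly beyond the transition state. The forecaster expected that loss of a ketene would have the lower barrier, and it also guessed a size for the gap.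

Energies are given in electronic energy at ωB97M-V/def2-TZVP//B3LYP-D3(BJ)/def2-SVP in the gas phase, unless something else is named, and a barrier is counted from the reactant at its lowest located minimum. The blind forecast that the loss of a ketene path would have the lower barrier holds: the barrier in electronic energy above the reactant at its lowest located minimum at ωB97M-V/def2-TZVP//B3LYP-D3(BJ)/def2-SVP in the gas phase on the loss of a ketene path, 44.9 kcal/mol, is lower than that on the loss of carbon dioxide path, 53.6 kcal/mol. On the size of the gap, the blind forecast of 8.0 kcal/mol for the gap by which the loss of a ketene path would lie below the other, both barriers taken in electronic energy above the reactant at its lowest located minimum at ωB97M-V/def2-TZVP//B3LYP-D3(BJ)/def2-SVP in the gas phase, came out 0.7 kcal/mol too small, which counts as a hit.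

What remains is how the ring comes apart on each route. Bond orders are Wiberg bond orders in the IAO basis, at B3LYP-D3(BJ)/def2-SVP. The ketene route shows 1.62 Å for C5-C3 and 2.38 Å for C6-O7 at the transition state of the loss of a ketene path, and on average the two breaking bonds stand at 54% of their change in bond order. The carbon dioxide route shows 1.80 Å for C5-C6 and 2.17 Å for O7-C3 at the transition state of the loss of carbon dioxide path, and on average the two breaking bonds stand at 62% of their change in bond order.

The loss of a ketene path is favoured over the loss of carbon dioxide path, of the paths computed. Put as a single gap, the barrier in electronic energy above the reactant at its lowest located minimum at ωB97M-V/def2-TZVP//B3LYP-D3(BJ)/def2-SVP in the gas phase of the loss of carbon dioxide path lies 8.7 kcal/mol above that of the loss of a ketene path.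

The two saddle points can now be set beside each other, one question at a time. For the overall progress of the breaking bonds, the mean share of their change in bond order that the two breaking bonds have made at the transition state of the loss of a ketene path, 54%, is smaller than that at the transition state of the loss of carbon dioxide path, 62%. The balance within each pair is a separate matter: the synchronicity at the transition state of the loss of a ketene path, 0.44, is smaller than that at the transition state of the loss of carbon dioxide path, 0.69. Within the pairs, C6-O7 is further along than C5-C3 at the transition state of the loss of a ketene path, and at the transition state of the loss of carbon dioxide path, O7-C3 is further along than C5-C6. As for position on the route, the transition state of the loss of a ketene path is central, while the transition state of the loss of carbon dioxide path is late.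

For the two pairs of products, the reaction energy in electronic energy between the separate, relaxed molecules of the two sides at ωB97M-V/def2-TZVP//B3LYP-D3(BJ)/def2-SVP in the gas phase on the loss of a ketene path, 27.3 kcal/mol, is higher than that on the loss of carbon dioxide path, 0.7 kcal/mol. Finally, the barrier in electronic energy above the reactant at its lowest located minimum at B3LYP-D3(BJ)/def2-SVP in the gas phase on the loss of carbon dioxide path, 49.3 kcal/mol, is higher than that on the loss of a ketene path, 43.5 kcal/mol.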